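`CO[C:2]1=[CH:7][CH:1]=[CH:3]C1.N#C/[CH:9]=[CH:4]/C#N`

Student: How far does the barrier of this cycloaddition differ from one level of theory to another?

Tutor: Start with the ring of atoms in which the bonds change. At the saddle point the reacting atoms C2, C7, C1, C3, C4 and C9 form a ring of six. Four of them come from the methoxy-substituted cyclopentadiene `CO[C:2]1=[CH:7][CH:1]=[CH:3]C1`, where C2 carries the methoxy group and C3 is the other end of the diene. The remaining two, C9 and C4, are the alkene carbons of `N#C/[CH:9]=[CH:4]/C#N`, each bearing a cyano group. Reading the structures forward, C2-C9 forms and C3-C4 forms. C2-C7 drops to a single bond, C1-C3 drops to a single bond, and C9-C4 drops to a single bond as well, while C7-C1 rises to a double bond. What comes out is the bicyclic product `CO[C@@:2]12[CH:7]=[CH:1][C@@H:3](C1)[C@H:4](C#N)[C@H:9]2C#N`, with the methoxy group at the bridgehead C2 and the two cyano groups on C4 and C9.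

The saddle point and the minima on both sides of it were optimised at B3LYP-D3(BJ)/def2-SVP; each of the other levels is a single point on those geometries. Before any energy we need a convention: barriers are counted from the separated molecules; unless something else is named they are given in electronic energy, in the gas phase, at B3LYP-D3(BJ)/def2-SVP.

Now your question splits into three. What does a change of basis set alone do to the barrier? What does a different functional with a triple-zeta basis do? And what does a range-separated functional in the original basis do?

Take the basis set to begin with: going from B3LYP-D3(BJ)/def2-SVP to B3LYP-D3(BJ)/6-31G(d)//B3LYP-D3(BJ)/def2-SVP, in electronic energy in the gas phase, moves the barrier, counted from the separated molecules, by 0.8 kcal/mol, which counts as about the same. For the second question, going from B3LYP-D3(BJ)/def2-SVP to PBE0-D3(BJ)/def2-TZVP//B3LYP-D3(BJ)/def2-SVP, in electronic energy in the gas phase, moves the barrier, counted from the separated molecules, by 0.7 kcal/mol, which counts as about the same. For the third, going from B3LYP-D3(BJ)/def2-SVP to ωB97X-D/def2-SVP//B3LYP-D3(BJ)/def2-SVP, in electronic energy in the gas phase, raises the barrier, counted from the separated molecules, by 3.0 kcal/mol.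

With the shifts in hand, how high is the barrier itself in each case? In the same order of levels, the barrier in electronic energy above the separated molecules in the gas phase, always with the saddle point and the minima on both sides as optimised at B3LYP-D3(BJ)/def2-SVP, comes to 3.8 kcal/mol at B3LYP-D3(BJ)/def2-SVP, 3.0 kcal/mol at B3LYP-D3(BJ)/6-31G(d), 3.1 kcal/mol at PBE0-D3(BJ)/def2-TZVP and 6.7 kcal/mol at ωB97X-D/def2-SVP.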